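Let us take this rearrangement slowly, and begin with what the drawing tells you. The reactant is `[H]/[N:4]=[C:5]([CH:7]=O)\[CH:1]=[CH:3]/N`. Look at C5: it carries the imine nitrogen N4, the formyl carbon C7, and the chain carbon C1. C1 is drawn with a double bond to C3, and C3 bears an amino group. So the formyl group sits on the imine carbon, and the amino group sits at the other end of the chain.

Now the product, `N[CH:3]([CH:7]=O)[CH:1]=[C:5]=[NH:4]`. Where is the formyl group? It has left C5 and stands on C3, next to the amino group. In terms of bonds, C7-C3 forms and C5-C7 breaks. The skeleton adjusts around that shift: C1-C3 drops to a single bond, and C5-C1 rises to a double bond. C5 ends up with double bonds drawn on both sides, one to C1 and one to N4.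

Which atoms are involved at the saddle point? C7, C5, C1 and C3 make a ring of four atoms, and N4 lies outside it.

That leaves you with questions the drawing cannot answer. How high is the climb? Where along the path does the transition state lie? And how do the old and the new bond to C7 stand at the points you visit?

Two conventions, then we walk. For the energies, the level is B3LYP-D3(BJ)/def2-SVP in the gas phase and the energies are given in electronic energy, unless something else is named; a barrier is counted from the minimum at the reactant end of the path. For the bonds, bond orders are Wiberg bond orders in the IAO basis.

Start near the reactant end and keep your eye on C7 and its two partners, C5 and C3. There, at 26% of the stretch of the path in which the bonds change the electronic energy at B3LYP-D3(BJ)/def2-SVP in the gas phase is 45.4 kcal/mol above the minimum at the reactant end of the path, with C7-C3 at 2.52 Å (bond order 0.06), C5-C7 at 1.63 Å (0.85).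

Where does the top come? According to the computed path, the transition state lies at 62% of the stretch of the path in which the bonds change. Look at the same two distances at that place: at 62% of the stretch of the path in which the bonds change the electronic energy at B3LYP-D3(BJ)/def2-SVP in the gas phase is 83.2 kcal/mol above the minimum at the reactant end of the path, with C7-C3 at 2.09 Å (bond order 0.35), C5-C7 at 2.07 Å (0.35). How is that position to be called? Here judged by how far the bond changes have come, the transition state is central. And does the path pause anywhere between the two ends? The profile answers that the path runs in one stage.

Now step past the top and look once again at C7 between C5 and C3. On the product side, at 76% of the stretch of the path in which the bonds change the electronic energy at B3LYP-D3(BJ)/def2-SVP in the gas phase is 72.1 kcal/mol above the minimum at the reactant end of the path, with C7-C3 at 1.92 Å (bond order 0.60), C5-C7 at 2.25 Å (0.17).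

You may also ask where each of the two bonds passes its midpoint. For the old bond, C5-C7 is half changed at 55% of the stretch of the path in which the bonds change. For the new one, C7-C3 is half changed at 68% of that stretch.

Finally, the height of the climb itself. The path's own level yields a barrier of 83.2 kcal/mol in electronic energy above the minimum at the reactant end of the path at B3LYP-D3(BJ)/def2-SVP in the gas phase. A second treatment on the same geometries yields a barrier of 81.2 kcal/mol in electronic energy above the minimum at the reactant end of the path at ωB97M-V/def2-TZVP//B3LYP-D3(BJ)/def2-SVP in the gas phase.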